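In the drawn step `C/[CH:2]=[N+:9]1/CCC(=O)[N-:6]1.N#CC[N:5]=[CH2:7]>>C[C@@H:2]1[N:9]2CCC(=O)[N:6]2[N:5](CC#N)[CH2:7]1`, C2 carries a methyl group and one hydrogen and stands double-bonded to N9, the positively charged ring nitrogen, while N6, the negatively charged ring nitrogen, sits next to the ring's carbonyl group. C7 is a methylene end, double-bonded to N5, and it bears two hydrogens and no other group. N5 carries the cyanomethyl group, whose cyano group stands one carbon away from that nitrogen. Partner A is `C/[CH:2]=[N+:9]1/CCC(=O)[N-:6]1`, which bears C2, N6 and N9, and partner B is `[CH2:7]=[N:5]CC#N`, which bears N5 and C7. The step drawn here, read from left to right, is a 1,3-dipolar cycloaddition of an azomethine imine to an imine. This way round is one of two ways in which these two partners could add; calculation alone does not settle which way such partners take in an experiment. Two bonds form, C2-C7 and N6-N5, one between two carbons and one between two nitrogens. C2-N9 drops to a single bond and C7-N5 drops to a single bond. The ring of partner A has five members, and the product as drawn holds a second ring of five members fused to it. Do the two new bonds advance evenly? Where between the two ends of the path does the saddle point lie? Which partner gives electrons to the other? How high is the barrier, and where does the step end?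

The optimised saddle point has the exo shape and shows lengths of 1.94 Å for C2-C7 and 2.24 Å for N6-N5 at the transition state. The bond orders are of Wiberg's kind, in the IAO basis and the charges are IAO charges, at B3LYP-D3(BJ)/def2-SVP. In the same structure the new links carry a C2-C7 bond order of 0.54 at the transition state and an N6-N5 bond order of 0.28. The two carbon-nitrogen double bonds of the drawing stand at a C2-N9 bond order of 1.22 and a C7-N5 bond order of 1.44. Counted as progress, C2-C7 has made 55% of its change in bond order, and N6-N5 has made 28% of its change in bond order. At the transition state, N6-N5 is less advanced than C2-C7. On average the two forming bonds stand at 41% of their change in bond order at the transition state, and this is a central transition state.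

For the flow of electrons, the frontier orbitals offer two pairings, and the gap from the HOMO of partner A to the LUMO of partner B at B3LYP-D3(BJ)/def2-SVP, 5.0 eV, is smaller than the gap from the HOMO of partner B to the LUMO of partner A at B3LYP-D3(BJ)/def2-SVP, 6.3 eV. The charges at the nitrogen link speak to the same question. On partner A, the path opens with N6 with a charge of -0.37 e at the reactant end of the path and reaches N6 with a charge of -0.25 e at the transition state. On partner B, it opens with N5 with a charge of -0.24 e at the reactant end of the path and reaches N5 with a charge of -0.30 e at the transition state.

What remains is the energy of the climb. Unless the sentence names something else, read every energy as electronic energy at ωB97M-V/def2-TZVP on geometries from B3LYP-D3(BJ)/def2-SVP in the gas phase and every barrier as measured from the complex of the two partners. For this saddle point the calculation gives a barrier of 24.5 kcal/mol in electronic energy above the complex of the two partners at ωB97M-V/def2-TZVP//B3LYP-D3(BJ)/def2-SVP in the gas phase. The path ends with a reaction energy of -5.2 kcal/mol in electronic energy between the minima at the two ends of the path at ωB97M-V/def2-TZVP//B3LYP-D3(BJ)/def2-SVP in the gas phase.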